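`C[CH3:3].[H]/[N:8]=[C:9](\N)[C:4](C)=[C:6]=C`

What barrier does the step between ethane and an allene bearing an amidine group have, and how does that barrier stand among steps of its kind?

Next to the reacting atoms, as drawn, C3 bears a methyl group, C4 a methyl group and C6 a terminal methylene, while C9 bears an amino group and N8 one hydrogen: `C[CH3:3].[H]/[N:8]=[C:9](\N)[C:4](C)=[C:6]=C>>C=[C:6]([C:4](C)=[C:9](N)[NH2:8])[CH2:3]C`. The bonds that change in this step: a carbon-carbon bond forms, a hydrogen-nitrogen bond forms, a carbon-hydrogen bond breaks, a carbon-carbon single bond becomes a double bond, a carbon-carbon double bond becomes a single bond and a carbon-nitrogen double bond becomes a single bond; the members of its class, steps that start from two molecules, drawn from a public data set and recomputed here, share this pattern. The class takes in which changing bonds share an atom and leaves out all else in a structure; in size the members go up to 9 non-hydrogen atoms.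

In ethane the reacting bond is C3-H3. In the allene, C6 is the central carbon, double-bonded to C4 and to the methylene carbon, and C4 also carries C9, whose double bond runs to N8. The C3-H3 bond breaks and the former H3 is bonded to N8 in the new N8-H3 bond; the new C3-C6 bond joins the ethane carbon to the central allene carbon. C9-N8 drops to a single bond, C9-C4 rises to a double bond and C4-C6 drops to a single bond. At the saddle point C3, H3, N8, C9, C4 and C6 form a ring of six atoms. In the product C6 bears an ethyl group beside its methylene double bond, C9 bears two amino groups and N8 has become the nitrogen of one of them, with two hydrogens.

Barriers from the separated molecules, in electronic energy, in the gas phase, on geometries optimised at B3LYP-D3(BJ)/def2-SVP. From M06-2X/def2-TZVP to ωB97M-V/def2-TZVP this step's barrier goes from 51.4 kcal/mol to 51.8 kcal/mol: by +0.4 kcal/mol. Over 51 steps of the class, computed alike, that change has a median of +0.7 kcal/mol; its middle eight tenths run from -0.1 kcal/mol to +1.1 kcal/mol: this step lies inside that span. A median move of +0.7 kcal/mol is less than the scatter around it: the allowance counts for more than the median; what carries over to a next step computed alike is the barrier at M06-2X/def2-TZVP plus the class's median, with an allowance of 0.8 kcal/mol, as an estimate of the barrier at ωB97M-V/def2-TZVP: it held in eight of ten or more of these steps. Taken as it is, this step's barrier at M06-2X/def2-TZVP misses the one at ωB97M-V/def2-TZVP by 0.4 kcal/mol; with the median added the sum reads 52.1 kcal/mol and misses by 0.3 kcal/mol: within the allowance. This step belongs to the 51 steps counted.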